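We begin at the reactant end of the path, where every bond still stands as drawn, and we write the whole step on the board: `[CH2:4]=[NH+:1][CH2-:6].CN(C)/[CH:9]=[CH:2]/C=O>>CN(C)[C@H:9]1[CH2:4][NH:1][CH2:6][C@@H:2]1C=O`.

The step drawn here, read from left to right, is a 1,3-dipolar cycloaddition of an azomethine ylide to an alkene.

Let us read the left side slowly. In the ylide, N1 sits between two carbons, C4 and C6. N1 carries one hydrogen and the positive formal charge, and C6 carries the negative one. C4 is joined to N1 by a double bond, and C6 is joined to N1 by a single bond. In the alkene, C9 bears the dimethylamino group, C2 bears the formyl group, and C9-C2 is the double bond between them.

Now the right side. C4-C9 is a new bond, and C6-C2 is a new bond. The chain C4, N1, C6 is now tied to C9 and C2, so a ring of five atoms closes, with the formal charges gone. C4-N1 drops to a single bond, and C9-C2 drops to a single bond. C9 keeps its dimethylamino group and C2 keeps its formyl group. The transition state we follow is the exo one, with the formyl group s-cis to the C9-C2 double bond.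

The path runs in one stage.

We need two conventions at the board for what comes next. For the energies, unless something else is named, an energy here is an electronic energy at B3LYP-D3(BJ)/def2-SVP in the gas phase and a barrier is counted from the complex of the two partners. For the bonds, the bond orders are of Wiberg's kind, in the IAO basis.

Now we walk forward from the reactant end. Our eyes go to C4-C9 and to C6-C2: at 25% of the stretch of the path in which the bonds change, the electronic energy at B3LYP-D3(BJ)/def2-SVP in the gas phase is 4.2 kcal/mol above the complex of the two partners, with C4-C9 at 2.27 Å (bond order 0.31), C6-C2 at 2.77 Å (0.14).

Where does the transition state lie? The transition state lies at 30% of the stretch of the path in which the bonds change.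

How far have the two forming bonds come there? Early or late is judged here by the bond orders: on average the two forming bonds have come 26% of their way at the transition state (early under 40%, late over 60%), which makes it early; the place on the way, in per cent of the stretch, is a second measure.

How high is the climb to that transition state? The calculation puts it at a barrier of 4.4 kcal/mol at B3LYP-D3(BJ)/def2-SVP in the gas phase, in electronic energy, above the complex of the two partners. Beside it stands a barrier of 4.9 kcal/mol at ωB97M-V/def2-TZVP//B3LYP-D3(BJ)/def2-SVP in the gas phase, in electronic energy, above the complex of the two partners.

Do C4-C9 and C6-C2 change together, or one after the other? Along the path C6-C2 lags behind C4-C9.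

And at which place on the path does each of them pass its midpoint? C4-C9 reaches half of its change at 38% of the stretch of the path in which the bonds change. C6-C2 reaches half of its change at 65% of that stretch.

We look once more at C6-C2 and at C4-C9: at 96% of the stretch of the path in which the bonds change, the electronic energy at B3LYP-D3(BJ)/def2-SVP in the gas phase is 29.7 kcal/mol below the complex of the two partners, with C4-C9 at 1.57 Å (bond order 0.94), C6-C2 at 1.80 Å (0.83).

At 96% of that stretch the path is not yet at its end: the energy there lies 10.2 kcal/mol above the minimum at the product end of the path.

For the step as drawn, the calculation gives a -39.9 kcal/mol reaction energy at B3LYP-D3(BJ)/def2-SVP in the gas phase, in electronic energy, between the minima at the two ends of the path. On the same geometries the more reliable ωB97M-V/def2-TZVP puts this step's reaction energy about 10 kcal/mol lower than B3LYP-D3(BJ)/def2-SVP does, which would make it about -50 kcal/mol.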